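Let us stand where the forecaster stood, with only this drawing on the board: `c1cc(F)c(Cl)cc1Nc1c2c(cc(c(c2)NC(/C=C/C[N:6](C2CC(F)(C2)F)CCC[CH2:9][Br:8])=O)OC)ncn1>>O(C)c1c(NC(=O)/C=C/C[N+:6]2(C3CC(F)(C3)F)CCC[CH2:9]2)cc2c(ncnc2c1)Nc1cc(Cl)c(F)cc1.[Br-:8]`. The forecaster reasoned that charge would separate, since a neutral molecule would give an ion pair. What happens here is a ring closure in which an amine expels bromide from its own chain. We read off the drawing that N6 carries a four-carbon chain whose terminal carbon is C9, and that Br8 is bonded to C9. N6-C9 forms and C9-Br8 breaks. N6 also bears a difluorocyclobutyl ring and a methylene group next to the carbon-carbon double bond of the amide side chain.

The forecaster thought the transition state should be fairly late and strongly polarized. It expected bromine to carry much of a negative charge and nitrogen to be turning cationic. For the barrier, the forecaster argued that the difluorocyclobutyl group should withdraw electron density and raise it a little. The allylic substituent should do the same, slightly. Working the other way, a tertiary amine in a large polarizable molecule should stabilize the developing charge better than a small amine would. The forecaster judged that nearby polarized hydrogens could give the departing bromide some electrostatic help, but that this help would be only partial. The forecaster concluded that the intramolecular arrangement and the polarizable framework should bring the barrier down. For the geometry, it expected C9-Br8 to be strongly stretched at the transition state. It expected N6-C9 to be clearly longer than its final length but well developed.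

Now we turn to the calculation. Both energies and geometries are those of a neural network potential, OrbMol v2. The measure is gas-phase electronic energy, from the minimum at the start of the path, save where noted. We begin with the height of the climb, where the computation finds a barrier of 29.5 kcal/mol. The blind guess of 22.0 kcal/mol for the barrier lay 7.5 kcal/mol too low. Next comes a 6.0 kcal/mol reaction energy, between the path's two minima, the products staying together as an ion pair. The path was followed from a single starting conformer.

We look at the two changing bonds in the pictures. The bond orders are Wiberg values, by GFN2-xTB. The saddle point has an N6-C9 bond order of 0.35 at the saddle and a C9-Br8 bond order of 0.52. In lengths, the optimised structure has N6-C9 measuring 2.00 Å at the saddle point. The forecast of 2.08 Å for N6-C9 proved 0.08 Å too long. For comparison, the product has N6-C9 at 1.53 Å at the path's product end. Then C9-Br8: the reactant has C9-Br8 of length 1.95 Å at the reactant end of the path, and the saddle point has C9-Br8 measuring 2.55 Å at the saddle point. The forecast of 2.55 Å for C9-Br8 was right to the printed digit. The potential aims to copy ωB97M-V/def2-TZVPD. The reaction energy is uphill only because nothing solvates the ions in the gas phase: in a polar solvent such a ring closure runs downhill, to the ammonium salt.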